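On the two reacting carbons of `c1ccc(O[CH2:8][C:1][Cl:6])cc1>>c1ccc(O/[CH:8]=[CH:1]\[Cl:6])cc1` the drawing puts one heteroatom each: a chlorine on one and the oxygen of a phenoxy group on the other. The step drawn here, read from left to right, is a 1,2-shift of hydrogen in a singlet carbene.

The reactant is a phenyl ether. Its oxygen links the benzene ring to C8, a saturated carbon with four single bonds: one to the oxygen, one to C1, one to H8 and one to a second hydrogen. C1 is the carbene carbon. As drawn it has two bonds, one to C8 and one to the chlorine Cl6, and it bears no hydrogen at all. So the chlorine stands on the carbon that receives the hydrogen, and the phenoxy group stands on the carbon that gives it up. The drawing holds one molecule on each side of the arrow, with no second partner, and no atom enters or leaves. H8 is the atom that changes its carbon. The H8-C8 bond breaks, the H8-C1 bond forms, and C8-C1 rises to a double bond. The oxygen stays on C8, Cl6 stays on C1, and the benzene ring is drawn unchanged on both sides. The product is a vinyl ether with a new carbon-carbon double bond: C8 now bears the oxygen and one hydrogen, C1 bears Cl6 and the former H8, and the drawing places Cl6 and the oxygen on the same side of that double bond.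

Counted from the reactant at its lowest located minimum: electronic energies, gas phase, geometries from B3LYP-D3(BJ)/def2-SVP throughout. +1.4 kcal/mol: by so much this step's barrier moves from B3LYP/def2-SVP, 6.3 kcal/mol, to B3LYP-D3(BJ)/def2-SVP, 7.7 kcal/mol. In its class, 117 steps computed alike, the same change comes to +0.3 kcal/mol in the median and to between 0.0 kcal/mol and +1.3 kcal/mol in eight of ten: this step lies over the upper end of that span. The class's median move, +0.3 kcal/mol, is small: what counts on a next step of this class computed alike is the allowance: the barrier at B3LYP/def2-SVP with the median added came within 1.0 kcal/mol of the barrier at B3LYP-D3(BJ)/def2-SVP in eight of ten or more of these steps. This step's own sum, 6.6 kcal/mol, misses its barrier at B3LYP-D3(BJ)/def2-SVP by 1.1 kcal/mol: more than the allowance; taken as it is, the barrier at B3LYP/def2-SVP misses that at B3LYP-D3(BJ)/def2-SVP by 1.4 kcal/mol; this step is itself among the 117 steps counted.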